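Start with what the drawing settles and nothing beyond it. The methyl member reads `C[C:8]#[N+:7][CH2-:3].O=[N+]([O-])[C:6]1=[CH:9]CCCC1>>C[C:8]1=[N:7][CH2:3][C@:6]2([N+](=O)[O-])CCCC[C@H:9]12`. The hydrogen member reads `[CH:8]#[N+:7][CH2-:3].O=[N+]([O-])[C:6]1=[CH:9]CCCC1>>O=[N+]([O-])[C@@:6]12CCCC[C@@H:9]1[CH:8]=[N:7][CH2:3]2`. The partner `O=[N+]([O-])[C:6]1=[CH:9]CCCC1` appears in both and bears the nitro group on C6, with C9, the neighbouring ring carbon, holding a hydrogen. The other molecule is `[CH2-:3][N+:7]#[C:8]C` in the methyl member and `[CH:8]#[N+:7][CH2-:3]` in the hydrogen member, each with a methylene end at C3 and the varied group on C8. Two bonds form, C8-C9 and C3-C6, while C9-C6 drops to a single bond and N7-C8 drops from a triple to a double bond. The one change sits directly on an atom that gains a bond. C3, the other atom of that molecule to gain one, stands on the other side of N7.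

What has to be known before anything can be said about that group? Does it touch the barrier at all, and in which direction? What does it do at the transition state? Where does each step end?

The barrier is the opening question, and its terms need fixing: what follows is electronic energy at ωB97M-V/def2-TZVP on geometries from B3LYP-D3(BJ)/def2-SVP in the gas phase, with each barrier counted from the separated molecules, wherever nothing else is named. From the hydrogen member to the methyl member the barrier in electronic energy above the separated molecules at ωB97M-V/def2-TZVP//B3LYP-D3(BJ)/def2-SVP in the gas phase goes down by 2.6 kcal/mol, from 4.2 kcal/mol to 1.6 kcal/mol.

Two barriers are two heights, and the transition states themselves are still unseen. One more definition comes in here: by bond order is meant the Wiberg bond order in the IAO basis, by charge the IAO charge, at B3LYP-D3(BJ)/def2-SVP. Where does each transition state stand on its path? The transition state is early in both members.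

The group stands on C8. The bond to ask about next is C8-C9, with C3-C6 beside it. In the methyl member, which of the two has come further? C8-C9 is further along than C3-C6 at the transition state of the methyl member.

What of the changed atom itself? The charge on C8 at the transition state of the methyl member, 0.09 e, is more positive than that at the transition state of the hydrogen member, -0.07 e. Does the methylene end need the same check? In the calculation the hydrogen member shows C3 with a charge of -0.22 e at the transition state of the hydrogen member, and the methyl member shows C3 with a charge of -0.24 e at the transition state of the methyl member.

That leaves the partner's two reacting carbons and the balance between the forming bonds. What separates the members there? The two members are about the same in the mean share of their change in bond order that the two forming bonds have made, the charge on C9, the charge on C6 and the synchronicity, all at the transition state.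

Where does each step end? The reaction energy in electronic energy between the separate, relaxed molecules of the two sides at ωB97M-V/def2-TZVP//B3LYP-D3(BJ)/def2-SVP in the gas phase for the methyl member, -77.9 kcal/mol, is lower than that for the hydrogen member, -75.0 kcal/mol.

One check remains on the two barriers, with the energies taken from the geometry calculation itself: the barrier in electronic energy above the separated molecules at B3LYP-D3(BJ)/def2-SVP in the gas phase for the hydrogen member, 0.6 kcal/mol, is higher than that for the methyl member, -2.6 kcal/mol.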